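Note to self, the step to work through: `O=C/[C:9](=[CH:6]\COC[CH:3]=[CH2:1])[CH:7]=[CH2:5]>>O=C[C:9]1=[CH:7][CH2:5][CH2:1][C@H:3]2COC[C@H:6]21`. The forecaster thought first of the tether. It reasoned that the chain of two methylene carbons and an ether oxygen between C6 and C3 would be the dominant influence on the step.

As drawn, from left to right, this step is an intramolecular Diels-Alder reaction.

Reading the drawing: C6-C3 and C5-C1 are the two bonds that form. C6-C9, C7-C5 and C3-C1 each drop to a single bond, and C9-C7 rises to a double bond. The aldehyde group stands on C9. The product as drawn has a five-membered ring holding the ether oxygen, fused to a six-membered carbon ring that carries the aldehyde group.

The forecaster reasoned that the tether would hold C3 close to C6. It expected C6-C3 to be the more advanced and shorter of the two forming bonds at the saddle point. It expected C5-C1 to be the longer bond, since those terminal carbons would rotate freely. The forecaster thought the aldehyde group would give only a small bias between the two new bonds. The forecaster argued that the alkene arm had no activating group to help the climb. It expected the tether to do little for the electronic barrier. The forecaster pictured a transition state in a central position. It would be neither very early nor very late, with both bonds partly made.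

Now the calculation, geometry first. Take the tethered bond: the optimised structure has C6-C3 at 2.20 Å at the transition state. The forecast of 2.15 Å for C6-C3 was 0.05 Å too short, which counts as a hit. The bond between the terminal carbons stands at C5-C1 at 2.33 Å. The forecast of 2.35 Å for C5-C1 was 0.02 Å too long, which counts as a hit. For scale, the path closes with C6-C3 at 1.56 Å at the product end of the path and C5-C1 at 1.54 Å. The saddle point has a single imaginary frequency of 443i cm-1. C6-C3 makes up 45% of the stretching of the two forming bonds in the imaginary mode, and C5-C1 makes up 55% of the stretching of the two forming bonds in the imaginary mode.

Next, the energies. The setting, unless another is named: electronic energy, ωB97M-V/def2-TZVP//B3LYP-D3(BJ)/def2-SVP, the gas phase, with a barrier measured from the reactant at its lowest located minimum. For the whole step, the calculation has a -47.7 kcal/mol reaction energy in electronic energy between the reactant and the product, each at its lowest located minimum at ωB97M-V/def2-TZVP//B3LYP-D3(BJ)/def2-SVP in the gas phase. The climb itself comes to a 22.5 kcal/mol barrier in electronic energy above the reactant at its lowest located minimum at ωB97M-V/def2-TZVP//B3LYP-D3(BJ)/def2-SVP in the gas phase. The blind forecast of 25.0 kcal/mol for the barrier in electronic energy above the reactant at its lowest located minimum at ωB97M-V/def2-TZVP//B3LYP-D3(BJ)/def2-SVP in the gas phase was 2.5 kcal/mol too high.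

Now how far the bonds have come. Charges are IAO charges and bond orders are Wiberg bond orders in the IAO basis, at B3LYP-D3(BJ)/def2-SVP. The forming bonds show C6-C3 with a bond order of 0.34 at the transition state and C5-C1 with a bond order of 0.32. In the old framework, the computed saddle point has C9-C7 with a bond order of 1.30 and C6-C9 with a bond order of 1.42. The same structure has C7-C5 with a bond order of 1.57 and C3-C1 with a bond order of 1.54. On the end carbons, the charges run from C5 with a charge of -0.28 e at the reactant end of the path to C5 with a charge of -0.25 e at the transition state. The partner carbon runs from C1 with a charge of -0.28 e at the reactant end of the path to C1 with a charge of -0.26 e at the transition state. Along the path the bonds change in one stage. C6-C3 has made 35% of its change in bond order at the transition state, and C5-C1 has made 32% of its change in bond order. The two forming bonds have made 34% of their change in bond order on average. The blind forecast that the transition state would be central does not hold: the saddle point is early.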